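What barrier and what transition state belong to the step `C[N:8]1[C:7](=[O:9])[C:5](=[O:6])[C:1](C(F)(F)F)=[C:4]1C(F)(F)F>>C/[N:8]=[C:4](\C(F)(F)F)[C:1](C(F)(F)F)=[C:5]=[O:6].[C-:7]#[O+:9]`?

A forecaster working from the drawing could see the structures, the bonds that change, the level and the medium, and it could see no number of the calculation. As drawn, from left to right, this step is a loss of carbon monoxide from a pyrrole-2,3-dione to an imidoylketene.

The reactant is a five-membered ring. Its ring atoms run N8, C7, C5, C1 and C4. N8 carries a methyl group, C7 carries O9 and C5 carries O6, both as carbonyl oxygens. C1 and C4 each carry a trifluoromethyl group, and a double bond joins them. N8-C7 and C7-C5 break in the same step, and C7 leaves with O9 as carbon monoxide. The remaining atoms N8, C4, C1 and C5 form an open chain: N8-C4 rises to a double bond, C5-C1 rises to a double bond, and C1-C4 drops to a single bond, while in the departing fragment C7-O9 rises to a triple bond.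

The forecaster reasoned that C7-C5 would be the weak bond because it joined two carbonyl carbons. It expected this bond to stretch the further of the two at the transition state. The forecaster judged N8-C7 to be an amide-type bond strengthened by the nitrogen lone pair. It expected that bond to stay comparatively short. The forecaster reasoned that the barrier would reflect the loss of a strong carbon-carbon bond and an amide bond in one step. It pictured a transition state that would be central because the products were free carbon monoxide and an open chain.

Now the calculation, beginning with the bond between the ring nitrogen and the departing carbon. The optimised reactant has an N8-C7 distance of 1.40 Å at the reactant end of the path, and the saddle point has an N8-C7 distance of 2.17 Å at the transition state. The forecast of 1.80 Å for N8-C7 turned out 0.37 Å too short.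

On the carbon-carbon side, the reactant has a C7-C5 distance of 1.56 Å at the reactant end of the path, and the saddle point has a C7-C5 distance of 2.20 Å at the transition state. The forecast of 2.10 Å for C7-C5 turned out 0.10 Å too short, which counts as a hit. The guess that C7-C5 would stretch the further of the two does not hold: counted from the reactant, N8-C7 has lengthened more.

Next come the bonds and atoms of that saddle point. Charges are IAO charges and bond orders are Wiberg bond orders in the IAO basis, at B3LYP-D3(BJ)/def2-SVP. The bond order of N8-C7 at the transition state, 0.25, and that of C7-C5, 0.27, are about the same. Elsewhere in the ring the saddle point has an N8-C4 bond order of 1.76 at the transition state, a C5-C1 bond order of 1.45 and a C1-C4 bond order of 1.11. The departing fragment has a C7-O9 bond order of 2.38. The carbon that leaves has 0.38 e on C7 at the reactant end of the path and 0.21 e on C7 at the transition state. Along the path the bonds change in one stage, with a synchronicity of 0.94 at the transition state. N8-C7 has covered 77% of the way to its product bond order at the transition state, and C7-C5 has covered 69% of the way to its product bond order. On average the two breaking bonds stand at 73% of their change in bond order. The blind forecast that the transition state would be central does not hold: the saddle point is late.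

The last question is the height of the climb. Unless something else is named, barriers are counted from the reactant at its lowest located minimum and given in electronic energy, in the gas phase, at ωB97M-V/def2-TZVP//B3LYP-D3(BJ)/def2-SVP. For the whole step the calculation gives a reaction energy of 26.2 kcal/mol between the separate, relaxed molecules of the two sides, in electronic energy at ωB97M-V/def2-TZVP//B3LYP-D3(BJ)/def2-SVP in the gas phase. Level after level on the same structures (the saddle point and the minima on both sides, from B3LYP-D3(BJ)/def2-SVP), the barrier in electronic energy above the reactant at its lowest located minimum in the gas phase reads 47.1 kcal/mol at B3LYP-D3(BJ)/def2-SVP, 44.4 kcal/mol at B3LYP-D3(BJ)/6-31G(d), 45.2 kcal/mol at M06-2X/6-31G(d), 47.5 kcal/mol at ωB97X-D/6-311+G(d,p) and 43.4 kcal/mol at ωB97M-V/def2-TZVP. The blind forecast of 40.0 kcal/mol for the barrier in electronic energy above the reactant at its lowest located minimum at ωB97M-V/def2-TZVP//B3LYP-D3(BJ)/def2-SVP in the gas phase turned out 3.4 kcal/mol too low.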